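Student: When somebody quotes the barrier of this cycloaddition, which number do they mean?

Tutor: Begin with the drawn molecules, `Br/[CH:2]=[CH:5]/[CH:6]=[CH2:9]` and `O=C1C=C(F)C(=O)[CH:8]=[CH:1]1`. The diene runs from C2 over C5 and C6 to C9. C2 bears the bromine, and C9 is a plain methylene end. In the quinone, C8 and C1 each sit next to a carbonyl carbon, and the fluorine stands on the other ring double bond. C9-C1 forms and C2-C8 forms. C6-C5 rises to a double bond, while C9-C6, C5-C2 and C1-C8 each drop to a single bond. The reacting atoms make a ring of six atoms at the endo transition state, and the product is `O=C1C(F)=CC(=O)[C@@H]2CC=C[C@H](Br)[C@H]12`.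

The forecaster reasoned that two carbonyl groups and the distant fluorine should make the reacting alkene strongly activated. It thought that bromine would neither help nor hamper the step to any extent. It expected a barrier somewhat under that of an unactivated pair. For the reaction energy the forecaster argued that trading two pi bonds for two sigma bonds should release a good deal of energy, but that lost conjugation in the quinone would take some of it back.

Now a convention is needed: barriers are counted from the separated molecules; unless something else is named they are given in electronic energy, in the gas phase, at ωB97M-V/def2-TZVP//B3LYP-D3(BJ)/def2-SVP. For this saddle point the calculation gives a 13.7 kcal/mol barrier in electronic energy above the separated molecules at ωB97M-V/def2-TZVP//B3LYP-D3(BJ)/def2-SVP in the gas phase. On the height of the climb, the blind forecast of 15.0 kcal/mol for the barrier in electronic energy above the separated molecules at ωB97M-V/def2-TZVP//B3LYP-D3(BJ)/def2-SVP in the gas phase lies 1.3 kcal/mol over the calculated value and counts as a hit. The blind forecast of -30.0 kcal/mol for the reaction energy in electronic energy between the separate, relaxed molecules of the two sides at ωB97M-V/def2-TZVP//B3LYP-D3(BJ)/def2-SVP in the gas phase lies 14.4 kcal/mol over the calculated value.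

Next, change the kind of energy. With vibrations counted at rest, one obtains a 15.4 kcal/mol barrier in electronic energy with zero-point energy above the separated molecules at ωB97M-V/def2-TZVP//B3LYP-D3(BJ)/def2-SVP in the gas phase. The thermal step leads to a 14.6 kcal/mol barrier in enthalpy above the separated molecules at ωB97M-V/def2-TZVP//B3LYP-D3(BJ)/def2-SVP in the gas phase. After that comes a 29.3 kcal/mol barrier in free energy (harmonic, 1 atm) above the separated molecules at ωB97M-V/def2-TZVP//B3LYP-D3(BJ)/def2-SVP in the gas phase. Treating the soft vibrations differently yields a 30.0 kcal/mol barrier in free energy (low modes after Grimme, 1 atm) above the separated molecules at ωB97M-V/def2-TZVP//B3LYP-D3(BJ)/def2-SVP in the gas phase. The standard state for dissolved species fixes every species at unit molar concentration, whereas the gas convention fixes a unit pressure. In that molar convention the same saddle point has a 28.1 kcal/mol barrier in free energy (low modes after Grimme, 1 M) above the separated molecules at ωB97M-V/def2-TZVP//B3LYP-D3(BJ)/def2-SVP in the gas phase.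

Finally, keep the geometries and change the level: on the geometries optimised at B3LYP-D3(BJ)/def2-SVP, the saddle point's and those of the minima on both sides, the barrier in electronic energy above the separated molecules in the gas phase comes to 6.4 kcal/mol at B3LYP-D3(BJ)/def2-SVP, 12.9 kcal/mol at M06-2X/def2-TZVP, 7.3 kcal/mol at PBE0-D3(BJ)/def2-TZVP, 15.2 kcal/mol at ωB97X-D/def2-TZVP and 13.7 kcal/mol at ωB97M-V/def2-TZVP.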